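`C[C:1](Br)=[CH2:7].Clc1ccc([C:3](=[O:5])[O:4][OH:8])cc1`

C1 carries a methyl group and a bromine atom and is joined by its double bond to C7, a methylene end. In the other partner a chlorophenyl ring sits on C3, which also bears the carbonyl oxygen O5 and the peroxy oxygen O4. O4 is bonded to O8, and O8 carries H8.

The reaction as drawn is `C[C:1](Br)=[CH2:7].Clc1ccc([C:3](=[O:5])[O:4][OH:8])cc1>>C[C@:1]1(Br)[CH2:7][O:8]1.Clc1ccc([C:3]([OH:5])=[O:4])cc1`.

As drawn, from left to right, this step is an epoxidation of an alkene by a peracid (the Prilezhaev reaction).

Which bonds must change? C7-O8, C1-O8 and H8-O5 form, while O8-H8 and O8-O4 break. O8 thus passes from the peracid to the two alkene carbons, and H8 moves to O5.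

What could the structures alone suggest? The forecaster reasoned that the methyl group would push electron density onto C7, and that the bromine lone pairs would do so weakly. It expected O8 to approach C7 more closely, with C7-O8 running ahead of C1-O8. The forecaster thought that the carbon-oxygen bonds and the cleavage of O8-O4 would dominate the transition state. It expected the shift of H8 from O8 to O5 to come after the barrier. The forecaster pictured a path in two stages, with the proton shift in the second. The transition state should sit at a central position on that path. The forecaster argued that the inductive pull of the bromine should raise the barrier, and that the chlorophenyl group should partly compensate.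

Unless something else is named, barriers are counted from the complex of the two partners and given in electronic energy, in the gas phase, at B3LYP-D3(BJ)/def2-SVP. The bond orders are of Wiberg's kind, in the IAO basis.

Take O8 and its distances to C7 and C1. 2% of the way along the stretch of the path in which the bonds change, the electronic energy at B3LYP-D3(BJ)/def2-SVP in the gas phase lies 9.0 kcal/mol above the complex of the two partners; C7-O8 measures 2.35 Å (bond order 0.06), C1-O8 measures 2.57 Å (0.04), H8-O5 measures 1.70 Å (0.11), O8-H8 measures 0.99 Å (0.75), O8-O4 measures 1.48 Å (0.91).

Where does the transition state lie? The transition state lies at 37% of the stretch of the path in which the bonds change. The blind forecast that the transition state would be central does not hold: judged by how far the bond changes have come at the transition state, 28% on average (under 40% early, over 60% late), the transition state is early; the per cent of the stretch says where it lies on the way, which is another measure.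

How high is the barrier? The calculation gives a barrier that comes to 29.0 kcal/mol above the complex of the two partners, in electronic energy at ωB97M-V/def2-TZVP//B3LYP-D3(BJ)/def2-SVP in the gas phase. The computed path has a barrier that comes to 19.5 kcal/mol above the complex of the two partners, in electronic energy at B3LYP-D3(BJ)/def2-SVP in the gas phase. The blind forecast of 18.0 kcal/mol for the barrier in electronic energy above the complex of the two partners at B3LYP-D3(BJ)/def2-SVP in the gas phase proved 1.5 kcal/mol too low, which counts as a hit.

Do the bonds change together or one after the other? The blind forecast that C7-O8 would change before H8-O5 along the path holds: along the path H8-O5 lags behind C7-O8. Along the path C1-O8 lags behind C7-O8. Along the path H8-O5 and O8-H8 change together.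

Does the path have one stage or two? The blind forecast that the path would run in two stages does not hold: the path runs in one stage.

Turn now to O8-O4 and H8-O5. 49% of the way along the stretch of the path in which the bonds change, the electronic energy at B3LYP-D3(BJ)/def2-SVP in the gas phase lies 17.2 kcal/mol above the complex of the two partners; C7-O8 measures 1.78 Å (bond order 0.58), C1-O8 measures 2.16 Å (0.29), H8-O5 measures 1.58 Å (0.19), O8-H8 measures 1.03 Å (0.68), O8-O4 measures 1.97 Å (0.33).

The point at 49% of that stretch is not the path's end: its energy stands 75.8 kcal/mol above the minimum at the product end of the path. The step has a reaction energy that comes to -58.6 kcal/mol between the minima at the two ends of the path, in electronic energy at B3LYP-D3(BJ)/def2-SVP in the gas phase.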